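Start with what sits on the reacting carbons. The diene `[CH2:3]=[CH:2][C:5](=[CH2:8])Cl` carries its chlorine on C5, an inner carbon of the four-carbon chain, and both of its ends, C3 and C8, are plain methylene groups. The ring partner `O=C1C=CC(=O)[C:4](F)=[CH:9]1` offers the double bond C4-C9. C4 bears the fluorine, C9 bears a hydrogen, and each of the two has a carbonyl carbon as its neighbour in the ring. The other double bond of that ring carries hydrogens only and stays as it is.

Two new bonds close the product `O=C1C=CC(=O)[C@:4]2(F)[CH2:3][CH:2]=[C:5](Cl)[CH2:8][C@H:9]12`: C3-C4 forms and C8-C9 forms. C3-C2 drops to a single bond, C5-C8 drops to a single bond, and C4-C9 drops to a single bond, while C2-C5 rises to a double bond. The chlorine thus ends up on the new double bond and the fluorine on a ring-fusion carbon. At the transition state the reacting atoms form a ring of six atoms, and the approach is exo.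

How high is the barrier? And from which starting point is it counted, and at which level? A convention is needed before any value: barriers are counted from the separated molecules; unless something else is named they are given in electronic energy, in the gas phase, at ωB97M-V/def2-TZVP//B3LYP-D3(BJ)/def2-SVP.

On that footing the calculation finds a barrier in electronic energy above the separated molecules at ωB97M-V/def2-TZVP//B3LYP-D3(BJ)/def2-SVP in the gas phase that comes to 18.2 kcal/mol.

What does the count give from the other starting point? There the same saddle point has a barrier in electronic energy above the complex of the two partners at ωB97M-V/def2-TZVP//B3LYP-D3(BJ)/def2-SVP in the gas phase that comes to 21.6 kcal/mol.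

How far apart do the two starting points lie at the level that produced the geometries? There, counted from the complex of the two partners the barrier in electronic energy at B3LYP-D3(BJ)/def2-SVP in the gas phase is 5.7 kcal/mol higher than counted from the separated molecules. The depth of the complex is no sharp number here: in a double-zeta basis close partners borrow each other's basis functions, and that lowers both the complex and the transition state by a few kcal/mol against the separated molecules.

What do other levels make of the same structures? Side by side, keeping the structures of the saddle point and of the minima on both sides as B3LYP-D3(BJ)/def2-SVP gave them, the barrier in electronic energy above the separated molecules in the gas phase is 12.0 kcal/mol at B3LYP-D3(BJ)/def2-SVP, 22.3 kcal/mol at B3LYP/6-31G(d), 15.3 kcal/mol at B3LYP-D3(BJ)/def2-TZVP, 12.5 kcal/mol at PBE0-D3(BJ)/def2-TZVP and 18.2 kcal/mol at ωB97M-V/def2-TZVP.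

Each can then be held against the geometry's own level. For the version with the other small basis, set against B3LYP-D3(BJ)/def2-SVP, B3LYP/6-31G(d)//B3LYP-D3(BJ)/def2-SVP raises the barrier, counted from the separated molecules, by 10.3 kcal/mol, both in electronic energy in the gas phase (this shift includes the effect of dropping the dispersion correction). With the same functional and the triple-zeta basis, set against B3LYP-D3(BJ)/def2-SVP, B3LYP-D3(BJ)/def2-TZVP//B3LYP-D3(BJ)/def2-SVP raises the barrier, counted from the separated molecules, by 3.3 kcal/mol, both in electronic energy in the gas phase. For the remaining hybrid, set against B3LYP-D3(BJ)/def2-SVP, PBE0-D3(BJ)/def2-TZVP//B3LYP-D3(BJ)/def2-SVP moves the barrier, counted from the separated molecules, by 0.5 kcal/mol, which counts as about the same, both in electronic energy in the gas phase.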